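`c1cc([c:2]([NH:3][C:6](=[O:5])[c:1]2[cH:7]nc(Nc3cc(C)cc(C)c3)s2)c(C)c1)Cl`

How high is the barrier to turning this amide about C6-N3? Start with the drawing.

`c1cc([c:2]([NH:3][C:6](=[O:5])[c:1]2[cH:7]nc(Nc3cc(C)cc(C)c3)s2)c(C)c1)Cl`

The thiazole ring holds C1, and C1 carries the carbonyl carbon C6 with its O5. C6 bonds to N3, and N3 holds H3 and C2 of a benzene ring with a methyl on one ortho carbon and a chlorine on the other. The far side of the thiazole carries an amino link to another aryl ring bearing methyl groups. The step is a rotation around the carbon-nitrogen bond of an N-aryl amide. C6-N3 is the moving part, the bond to watch. Structures and energies were taken from OrbMol v2, a neural network potential.

The forecaster had the drawing, the type of step and a note on the start, and no number. It read the outset as the ordinary secondary amide arrangement, took the finish for the less favoured form with the aryl group on the side of the thiazole ring, and counted the barrier from the stable side. Turning about C6-N3 broke the overlap between the nitrogen lone pair and the carbonyl, and it took that loss as the main cost. The aryl ring already stood nearly perpendicular to the amide plane, so it judged that the lone pair served the carbonyl almost fully and placed the barrier above that of a flat anilide. Against this it set the aminothiazole, which donated into the carbonyl all the more as the amide twisted, and the relief of crowding around the ortho groups. With nothing around the molecule to favour the polar planar amide, it settled on a moderate barrier, and it pictured N3 going pyramidal at the top while C6-N3 stretched to almost a single bond.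

Now for the calculation. OrbMol v2 aims to copy ωB97M-V/def2-TZVPD. Here is what came out. Barriers start from the starting minimum, in gas-phase electronic energy. The path takes a climb of 13.8 kcal/mol to the saddle point. The path started from one initial conformer. On the barrier the forecaster said 16.5 kcal/mol, which is 2.7 kcal/mol too high. The end lies at 0.4 kcal/mol against the start, which counts as level.

Next, the geometry. At the outset C2 stands on the side of O5, and at the finish H3 does. At the top the torsion angle O5-C6-N3-H3 comes to 51°; it is about -160° at the outset and about -10° at the finish. The torsion O5-C6-N3-C2 runs from about -5° through -77° at the top to about 180°. At the top both groups on N3 lean toward O5, one on each face of the carbonyl plane. C6-N3 runs from 1.38 Å at the outset to 1.45 Å at the top and to 1.37 Å at the finish. The guess of 1.43 Å for the axis at the saddle point came out 0.02 Å too short. The total of the bond angles around N3 reads about 340° at the top, against 354° at the outset and 359° at the finish. C6-C1 goes from 1.47 Å at the outset to 1.45 Å at the top and to 1.48 Å at the finish. The twist about C1-C6 (zero when flat) stays at about 5° throughout. A turn about N3-C2 comes with the motion. Only one of the two ways over the top was followed.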